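`CC1=CC[C@@H](C(C)(C)OC(=O)CN2CC[C:5](=[O:1])CC2)CC1.[IrH+:4]<-1<-2<-3<-4<-5([N:3](S(=O)(=O)C)CC[NH2:6]5)<-[cH]5[cH]4[cH-]1[cH]3[cH]52`

Our organic partner is a piperidinone ester, a ketone with C5 and O1 in a six-membered ring whose nitrogen carries an acetate arm. The ester oxygen of that arm sits on a carbon bearing two methyl groups, and that carbon is bonded to a cyclohexene ring with its own methyl group. Neither O1 nor C5 has a bond to Ir4 at the start, and the ketone is bound to nothing on the metal. Here are the piperidinone ester and its iridium hydride, going over to the alcohol and the amido complex:

`CC1=CC[C@@H](C(C)(C)OC(=O)CN2CC[C:5](=[O:1])CC2)CC1.[IrH+:4]<-1<-2<-3<-4<-5([N:3](S(=O)(=O)C)CC[NH2:6]5)<-[cH]5[cH]4[cH-]1[cH]3[cH]52>>CC1=CC[C@@H](C(C)(C)OC(=O)CN2CC[CH:5]([OH:1])CC2)CC1.[Ir+:4]1<-2<-3<-4<-5([NH:6]CC[N:3]1S(=O)(C)=O)<-[cH]1[cH]2[cH]5[cH]3[cH-]14`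

The change drawn is a transfer of two hydrogens, one from iridium and one from nitrogen, to a carbonyl group. In the drawing C5-H4 and O1-H6 form, and Ir4-H4 and N6-H6 break. The source of energies and coordinates is OrbMol v2, a neural network potential. In the starting complex Ir4 bears cyclopentadienyl and a mesylated ethylenediamine. Ir4 also carries H4, N6 holds H6, and N3 bears the mesyl group. An arrow in the drawing shows a ligand atom that lends electrons to the metal, and neighbouring carbons with arrows are held side-on as one unit. The charges drawn on the metal and on its ring cancel, and the complex is neutral, and the two drawn molecules lie together as a single complex at the start and at the end.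

The forecaster saw the drawing, the kind of step, the method and a note on the starting form, and no number. The forecaster took the iridium hydride for a moderately strong donor and the proton on N6 for one acidified by coordination, and it placed the ketone in the outer sphere, with O1 hydrogen-bonded to H6. It took that pre-organised complex as the reference, which kept most of the cost of bringing the partners together out of the barrier. It pictured a concerted but uneven transfer, with H4 reaching C5 first, H6 following late, and charge building on O1 and stabilised by the proton. The ring ketone seemed only mildly hindered, the ring nitrogen with its electron-withdrawing ester arm made C5 slightly more electrophilic, and the terpene-like end lay too far off to count beyond weak dispersion contacts. The mesyl amide weakened the hydride but stabilised the metal centre left behind, and the bare cyclopentadienyl ring donated less than a methylated one, which led the forecaster to a low barrier. It weighed the new bonds to hydrogen on carbon and oxygen against the lost carbonyl pi bond and the metal hydride and nitrogen-hydrogen bonds, added pi donation from the amido nitrogen to iridium, and judged the step about thermoneutral, perhaps slightly uphill. From that balance the forecaster judged the saddle point fairly central, with the hydride advanced.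

Now we turn to the calculation, and we take the metal side of the board first. Ir4-H4 is 1.58 Å at the start and 1.84 Å at the saddle. The guess for Ir4-H4 in the transition structure, 1.77 Å, was 0.07 Å too short. N6-H6 is 1.02 Å at the start and 1.21 Å in the transition structure. Where has the hydride got to? The hydride still bridges metal and carbon at the transition state, nearer to carbon, while the proton is on the move. We move across to the ketone. C5-H4 runs from 1.24 Å in the transition state to 1.09 Å at the end. On C5-H4 at the transition state the forecaster said 1.50 Å, which is 0.26 Å too long. At the end O1-H6 reads 0.97 Å. The saddle-point length of O1-H6 is left out, as the method fixes it less well. What does the carbonyl do meanwhile? O1-C5 is 1.32 Å in the transition state, against 1.21 Å at the start and 1.41 Å at the end. What about the diamine on the metal? Ir4-N6 goes from 2.13 Å at the start to 2.08 Å in the transition state and to 1.97 Å at the end, and at the start Ir4-N3 is 2.13 Å, at the transition state 2.08 Å, at the end 1.99 Å. How straight is the path of each hydrogen? At the transition state the angle Ir4-H4-C5 comes to 152°, and the angle N6-H6-O1 is 166° at the saddle.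

Now we come to the energies. OrbMol v2 aims to copy ωB97M-V/def2-TZVPD, and a small network taught at that level on like steps corrected its electronic energies. Electronic energies hold no zero-point energy, and a hydrogen moves in this step. Values are gas-phase electronic energy, counted from the starting minimum. We write a climb of 22.7 kcal/mol to the saddle point on the board. The barrier starts from a single arrangement and conformer of the partners, and a lower one may exist. For the barrier the guess came to 10.0 kcal/mol, 12.7 kcal/mol too low. Where does the whole step finish? The end lies 7.3 kcal/mol above the start. On end minus start the forecaster named 1.0 kcal/mol, which is 6.3 kcal/mol too low.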